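Start with what the forecaster could see: the structures, the bonds that change, the level of theory and the medium. What it could not see was any number from the calculation, so put yourself in that seat as we go through this case. Here is the step it looked at: `[BH3-:6][NH3+:9].FC(F)[C:5](c1ccco1)=[O:3]>>[BH2:6][NH2:9].FC(F)[C@@H:5](c1ccco1)[OH:3]`. The step drawn here, read from left to right, is a transfer of two hydrogens from an amine borane to a carbonyl group. Partner A is `[BH3-:6][NH3+:9]`, which bears B6, H6, H9 and N9, and partner B is `[O:3]=[C:5](c1ccco1)C(F)F`, which bears O3 and C5.

What can you read off the drawing with no help at all? In partner A, boron and nitrogen are joined to each other; B6 carries H6 and N9 carries H9. In partner B, C5 is double-bonded to O3, and it also carries a furyl ring and a difluoromethyl group. Which bonds have to change? Two bonds form, H9-O3 and H6-C5. Two break, H9-N9 and B6-H6. The C5-O3 bond drops to a single bond. At the end, O3 is a hydroxyl oxygen on C5, and B6 and N9 are still joined, each having given up one hydrogen.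

What did the forecaster make of all this? It reasoned that the difluoromethyl group would pull electrons away and make C5 a good acceptor for the hydride. It expected the furyl ring to donate into the carbonyl and partly offset that activation. The forecaster concluded that the barrier should sit somewhat below that of an unactivated ketone. Next it turned to the geometry. It reasoned that the B6-H6 bond would be weak and polarised toward H6, and that H6 should already be moving well toward C5 at the transition state. It expected the H9-N9 bond to be stronger and H9 to have moved less toward O3. The forecaster expected H9-O3 to be the longer of the two forming distances. It pictured both transfers partway and a central transition state.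

Now you open the calculation. How high is the climb? The level is ωB97M-V/def2-TZVP//B3LYP-D3(BJ)/def2-SVP in the gas phase and the energies are given in enthalpy, unless something else is named; a barrier is counted from the separated molecules. The calculation gives a 2.5 kcal/mol barrier in enthalpy above the separated molecules at ωB97M-V/def2-TZVP//B3LYP-D3(BJ)/def2-SVP in the gas phase. The blind forecast of 19.0 kcal/mol for the barrier in enthalpy above the separated molecules at ωB97M-V/def2-TZVP//B3LYP-D3(BJ)/def2-SVP in the gas phase came out 16.5 kcal/mol too high. And the step as a whole? Here the computed figure is a -23.5 kcal/mol reaction energy in enthalpy between the separate, relaxed molecules of the two sides at ωB97M-V/def2-TZVP//B3LYP-D3(BJ)/def2-SVP in the gas phase.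

Now look at the frontier orbitals of the two partners. One pairing has the HOMO of partner A at -7.4 eV at B3LYP-D3(BJ)/def2-SVP and the LUMO of partner B at -2.2 eV at B3LYP-D3(BJ)/def2-SVP. The other pairing has the HOMO of partner B at -7.2 eV at B3LYP-D3(BJ)/def2-SVP and the LUMO of partner A at 0.1 eV at B3LYP-D3(BJ)/def2-SVP. The gap from the HOMO of partner A to the LUMO of partner B at B3LYP-D3(BJ)/def2-SVP, 5.2 eV, is smaller than the gap from the HOMO of partner B to the LUMO of partner A at B3LYP-D3(BJ)/def2-SVP, 7.4 eV. Does charge pass between the partners on the way up? Bond orders are Wiberg bond orders in the IAO basis and charges are IAO charges, at B3LYP-D3(BJ)/def2-SVP. Partner A has given up 0.30 e of charge at the transition state, and partner B has taken up 0.30 e of charge at the transition state. How many stages does the path have? The path runs in one stage.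

Stand at the saddle point now and take the distances one at a time. Begin with the hydrogen that travels to carbon. The optimised structure has an H6-C5 distance of 1.41 Å at the transition state. The forecast of 1.45 Å for H6-C5 came out 0.04 Å too long, which counts as a hit. Move across to the hydrogen that travels to oxygen. Here the same structure has an H9-O3 distance of 1.39 Å. The forecast of 1.55 Å for H9-O3 came out 0.16 Å too long. What about the bonds that break? On the nitrogen side the path runs from an H9-N9 distance of 1.03 Å at the reactant end of the path to an H9-N9 distance of 1.14 Å at the transition state. On the boron side it runs from a B6-H6 distance of 1.23 Å at the reactant end of the path to a B6-H6 distance of 1.37 Å at the transition state. Beside the forming and breaking bonds, the saddle point has a C5-O3 bond order of 1.35 and a B6-N9 bond order of 0.91.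

How far have the bonds come, then? H6-C5 stands at 44% of its change in bond order, and H9-O3 stands at 29% of its change in bond order. On the breaking side, B6-H6 stands at 47% of its change in bond order, and H9-N9 stands at 28% of its change in bond order. The four forming and breaking bonds have made 37% of their change in bond order on average. The blind forecast that the transition state would be central does not hold: the saddle point is early.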